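The bonds to be made and broken stand in the reaction as drawn, `COC(=O)[c:2]1o[cH:5][cH:8][cH:7]1.N#Cc1cccc([CH:6]=[O:1])c1>>COC(=O)[C@:2]12O[C@H:5]([CH:8]=[CH:7]1)[C@@H:6](c1cccc(C#N)c1)[O:1]2`. C5-C6 forms between the ring carbon C5 and the aldehyde carbon C6, and C2-O1 forms between the ring carbon C2, which carries the ester group, and the carbonyl oxygen O1. Nothing on the drawing breaks outright, yet the bonds around these atoms are rewritten: C6-O1 drops to a single bond, C5-C8 and C7-C2 drop to single bonds, and C8-C7 rises to a double bond. In the drawn product C2 and C5 stay joined through the ring oxygen, and two further links now connect them: one through C7 and C8, one through O1 and C6. C6 keeps its benzene ring with the cyano group.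

As drawn, from left to right, this step is a hetero-Diels-Alder reaction of a diene with a heterodienophile. At the saddle point the reacting atoms form a ring of six atoms, and the transition state is exo. That saddle point and the minima on both sides were optimised at B3LYP-D3(BJ)/def2-SVP, and every other level named here is a single point on those geometries. How high is the barrier of this step, and how far does the number differ from level to level? What does each level give for the energy of the whole step?

Here the level is B3LYP-D3(BJ)/def2-SVP in the gas phase, energies are told in electronic energy and a barrier is measured from the separated molecules, save where something else is named. The geometry's own level yields a 25.3 kcal/mol barrier at B3LYP-D3(BJ)/def2-SVP in the gas phase, in electronic energy, above the separated molecules. The first single point returns a 29.8 kcal/mol barrier at B3LYP-D3(BJ)/def2-TZVP//B3LYP-D3(BJ)/def2-SVP in the gas phase, in electronic energy, above the separated molecules. The next one brings a 21.0 kcal/mol barrier at PBE0-D3(BJ)/def2-SVP//B3LYP-D3(BJ)/def2-SVP in the gas phase, in electronic energy, above the separated molecules. Then comes a 26.0 kcal/mol barrier at M06-2X/6-311+G(d,p)//B3LYP-D3(BJ)/def2-SVP in the gas phase, in electronic energy, above the separated molecules, and the level beside it assigns the saddle point a 27.9 kcal/mol barrier at M06-2X/def2-TZVP//B3LYP-D3(BJ)/def2-SVP in the gas phase, in electronic energy, above the separated molecules. The series closes with a 25.6 kcal/mol barrier at ωB97M-V/def2-TZVP//B3LYP-D3(BJ)/def2-SVP in the gas phase, in electronic energy, above the separated molecules.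

Now the two ends of the step, the starting molecules and the bridged product. The geometry's own level yields a reaction energy of 12.6 kcal/mol at B3LYP-D3(BJ)/def2-SVP in the gas phase, in electronic energy, between the separate, relaxed molecules of the two sides. The first single point returns a reaction energy of 17.7 kcal/mol at B3LYP-D3(BJ)/def2-TZVP//B3LYP-D3(BJ)/def2-SVP in the gas phase, in electronic energy, between the separate, relaxed molecules of the two sides. The next one brings a reaction energy of 4.8 kcal/mol at PBE0-D3(BJ)/def2-SVP//B3LYP-D3(BJ)/def2-SVP in the gas phase, in electronic energy, between the separate, relaxed molecules of the two sides. Then comes a reaction energy of 7.6 kcal/mol at M06-2X/6-311+G(d,p)//B3LYP-D3(BJ)/def2-SVP in the gas phase, in electronic energy, between the separate, relaxed molecules of the two sides, and the level beside it gives a reaction energy of 9.4 kcal/mol at M06-2X/def2-TZVP//B3LYP-D3(BJ)/def2-SVP in the gas phase, in electronic energy, between the separate, relaxed molecules of the two sides. The series closes with a reaction energy of 6.5 kcal/mol at ωB97M-V/def2-TZVP//B3LYP-D3(BJ)/def2-SVP in the gas phase, in electronic energy, between the separate, relaxed molecules of the two sides.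

How far does each single point stand from the level of the geometry? Taking the levels in the same order, set against B3LYP-D3(BJ)/def2-SVP, B3LYP-D3(BJ)/def2-TZVP//B3LYP-D3(BJ)/def2-SVP raises the barrier, counted from the separated molecules, by 4.5 kcal/mol; both barriers are in electronic energy in the gas phase. For the next level, set against B3LYP-D3(BJ)/def2-SVP, PBE0-D3(BJ)/def2-SVP//B3LYP-D3(BJ)/def2-SVP lowers the barrier, counted from the separated molecules, by 4.3 kcal/mol; both barriers are in electronic energy in the gas phase. Turning to the pair that follows, set against B3LYP-D3(BJ)/def2-SVP, M06-2X/6-311+G(d,p)//B3LYP-D3(BJ)/def2-SVP moves the barrier, counted from the separated molecules, by 0.7 kcal/mol: the two values count as about the same; both barriers are in electronic energy in the gas phase. Its partner gives a shift of its own: set against B3LYP-D3(BJ)/def2-SVP, M06-2X/def2-TZVP//B3LYP-D3(BJ)/def2-SVP raises the barrier, counted from the separated molecules, by 2.6 kcal/mol; both barriers are in electronic energy in the gas phase. For the level that closes the series, set against B3LYP-D3(BJ)/def2-SVP, ωB97M-V/def2-TZVP//B3LYP-D3(BJ)/def2-SVP moves the barrier, counted from the separated molecules, by 0.3 kcal/mol: the two values count as about the same; both barriers are in electronic energy in the gas phase.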